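I start with the drawing: `CCC[N-:2]/[N+:3](C)=[N:4]/C.Cl[C:1]#[CH:6]>>CCC[N:2]1[N:3](C)[N:4](C)[C:1](Cl)=[CH:6]1`. On the left stands a chain of three nitrogens. N2 is one end of it. N2 carries a propyl group and the negative formal charge. N3 is the middle atom. N3 carries a methyl group and the positive formal charge. N4 is the other end. N4 carries a methyl group as well and is drawn double to N3. The second partner is short. C1 carries the chlorine. C6 carries a hydrogen. C1 and C6 share a triple bond.

As drawn, from left to right, this step is a 1,3-dipolar cycloaddition of an azimine to an alkyne.

Now the right-hand side of the drawing. N4 is joined to C1, so the carbon with the chlorine ends up next to a nitrogen with a methyl group. N2 is joined to C6, so the nitrogen with the propyl group ends up next to the carbon with the hydrogen. Every substituent stays on its atom. The product is a ring of five atoms, and it has no formal charge drawn. That gives me two bonds that form: N4-C1 and N2-C6. N4-N3 drops to a single bond. C1-C6 is drawn double on the right.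

I will track the two new bonds by length and by bond order. The bond orders are of Wiberg's kind, in the IAO basis. The level is B3LYP-D3(BJ)/def2-SVP in the gas phase and the energies are given in electronic energy, unless something else is named; a barrier is counted from the complex of the two partners.

I put my eye on the pair N4 and C1, and on the pair N2 and C6. 2% into the stretch of the path in which the bonds change, the electronic energy at B3LYP-D3(BJ)/def2-SVP in the gas phase stands at 8.3 kcal/mol above the complex of the two partners; N4-C1 is 2.60 Å long (bond order 0.06), N2-C6 is 2.57 Å long (0.06).

Where does the transition state lie? The transition state lies at 39% of the stretch of the path in which the bonds change.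

How far have the bond changes come there? Judged by how far the bond changes have come, the transition state is early.

How high is the barrier? The calculation gives a 16.7 kcal/mol barrier in electronic energy above the complex of the two partners at B3LYP-D3(BJ)/def2-SVP in the gas phase, and right beside it stands a 19.3 kcal/mol barrier in electronic energy above the complex of the two partners at ωB97M-V/def2-TZVP//B3LYP-D3(BJ)/def2-SVP in the gas phase. The path runs in one stage.

At the transition state I look again at N4 and C1, and at N2 and C6. 39% into the stretch of the path in which the bonds change, the electronic energy at B3LYP-D3(BJ)/def2-SVP in the gas phase stands at 16.7 kcal/mol above the complex of the two partners; N4-C1 is 2.16 Å long (bond order 0.33), N2-C6 is 2.21 Å long (0.31).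

One check remains: the point at 39% of that stretch is not the path's end: its energy stands 65.6 kcal/mol above the minimum at the product end of the path. For the whole step I note a -48.9 kcal/mol reaction energy in electronic energy between the minima at the two ends of the path at B3LYP-D3(BJ)/def2-SVP in the gas phase.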